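Which bonds have to be made and broken in `CCOC(=O)[CH2:7][C:1](C)(C)[N+:5](=[O:6])[O-:9]>>CCOC(=O)[CH:7]=[C:1](C)C.[N:5](=[O:6])[OH:9]`?

One bond has to be made, H7-O9, and two have to be broken, H7-C7 and C1-N5. As drawn, from left to right, this step is a five-centre loss of nitrous acid from a nitroalkane. On the left stands one molecule, `CCOC(=O)[CH2:7][C:1](C)(C)[N+:5](=[O:6])[O-:9]`, an ethyl ester with a nitro group on its carbon chain. C1 carries two methyl groups, the nitrogen N5 and the carbon C7. C7 lies between C1 and the ester carbonyl carbon, and it carries H7 and one further hydrogen. N5 carries a formal positive charge and O9 a formal negative charge, and O6 is drawn with a double bond to N5. On the right stand two molecules. One of them, `CCOC(=O)[CH:7]=[C:1](C)C`, is again an ethyl ester, this time an unsaturated one. In that ester C7-C1 rises to a double bond, with the two methyl groups on C1 and with the ester carbonyl carbon and one hydrogen on C7. The other, `[O:6]=[N:5][OH:9]`, is nitrous acid, built from N5, O6, O9 and H7. H7 passes from C7 to O9, and N5 leaves C1, taking O6 and O9 with it. Neither molecule on the right carries a formal charge.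

The energies are electronic, in the gas phase; a reaction energy is the difference between the separate, relaxed molecules of the two sides; one set of geometries, optimised at B3LYP-D3(BJ)/def2-SVP, serves both levels. This step's reaction energy is 23.6 kcal/mol at B3LYP-D3(BJ)/def2-SVP and 19.7 kcal/mol at ωB97M-V/def2-TZVP; the shift is -3.9 kcal/mol. For this class (94 counted steps), the same change of level shifts the reaction energy by -5.3 kcal/mol in the median, by -6.1 kcal/mol to -4.4 kcal/mol in eight of ten; this step, not one of those counted, lies over that span. On a further step of the class, the reaction energy at ωB97M-V/def2-TZVP is estimated as the one at B3LYP-D3(BJ)/def2-SVP less 5.3 kcal/mol, with a margin of 0.9 kcal/mol (how far that span reaches from its median); it is the shift's spread that the margin measures: how near either level comes to the true value is another matter. On this step: 23.6 kcal/mol less 5.3 kcal/mol gives 18.3 kcal/mol; the value computed at ωB97M-V/def2-TZVP is 19.7 kcal/mol; the two values lie 1.4 kcal/mol apart, outside the margin; taken over unchanged, the value at B3LYP-D3(BJ)/def2-SVP would lie 3.9 kcal/mol from the one at ωB97M-V/def2-TZVP.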